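The forecaster saw only the structures, the bonds that change, the level and the medium; it saw no number of the calculation. A claim about a barrier needs an energy, and a claim about a transition state needs distances. Neither can be read off a drawing. What the drawing does offer is this: partner A is `N[CH2:8]N`, which bears H8 and C8, and partner B is `N[C:4](=[O:7])O`, which bears C4 and O7. C8 carries two amino groups and H8, while C4 carries an amino group, a hydroxyl group and a double bond to O7. Two bonds form and one breaks: C8-C4 and H8-O7 form, C8-H8 breaks, and C4-O7 drops to a single bond. C8, H8, O7 and C4 make up a ring of four atoms at the transition state.

The forecaster expected this four-center transfer to be costly. It thought that H8 would be poorly bonded to both neighbours on its bent way across. It reasoned that the two amino groups on C8 would make H8 hydridic and soften the cost. It also thought that the groups on C4 would partly deactivate the carbonyl. O7 taking up H8 should still stabilize the developing charge. The forecaster judged that this balance would fix one figure for the barrier. It pictured H8 roughly midway across, with C8-H8 stretched. It expected C8-C4 to remain long, since that bond should trail the hydrogen transfer. The forecaster concluded that the changes would stand roughly midway in both coordinates, which would make the transition state central.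

Each of these claims needs its own test. What has to be known is how far apart C8 and C4 stand at the saddle point. The optimised structure has C8-C4 at 2.32 Å at the transition state, and the forecast of 2.15 Å for C8-C4 was 0.17 Å too short. The product side offers a yardstick, with C8-C4 at 1.55 Å at the product end of the path.

Now the departing hydrogen: how far has it moved from C8? The path starts with C8-H8 at 1.11 Å at the reactant end of the path, and the saddle point has C8-H8 at 1.52 Å at the transition state. The forecast of 1.40 Å for C8-H8 was 0.12 Å too short. And where does H8 stand relative to O7, the atom receiving it? The computed structure has H8-O7 at 1.16 Å, next to H8-O7 at 0.97 Å at the product end of the path.

Distances say nothing yet about cost, so how high is the barrier? Unless something else is named, an energy here is an electronic energy at M06-2X/def2-TZVP on geometries from B3LYP-D3(BJ)/def2-SVP in the gas phase, and a barrier is counted from the separated molecules. Keeping the structures of the saddle point and of the minima on both sides as B3LYP-D3(BJ)/def2-SVP gave them, the barrier in electronic energy above the separated molecules in the gas phase is 78.9 kcal/mol at B3LYP-D3(BJ)/def2-SVP, 84.8 kcal/mol at ωB97M-V/def2-TZVP and 84.1 kcal/mol at M06-2X/def2-TZVP. The blind forecast of 45.0 kcal/mol for the barrier in electronic energy above the separated molecules at M06-2X/def2-TZVP//B3LYP-D3(BJ)/def2-SVP in the gas phase was 39.1 kcal/mol too low.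

How is that cost divided between the two molecules? The electronic distortion energy of partner A at B3LYP-D3(BJ)/def2-SVP in the gas phase, 52.4 kcal/mol, is larger than that of partner B, 20.6 kcal/mol. Beside these stands an electronic interaction energy of 6.0 kcal/mol between the two distorted partners at the transition state at B3LYP-D3(BJ)/def2-SVP in the gas phase.

One question remains: how far has each bond come at the saddle point? By bond order is meant the Wiberg bond order in the IAO basis, by charge the IAO charge, at B3LYP-D3(BJ)/def2-SVP. The calculation assigns a bond order of 0.25 for C8-C4 at the transition state, a bond order of 0.44 for H8-O7 and a bond order of 0.27 for C8-H8. The carbonyl link shows a bond order of 1.12 for C4-O7. Set against the two ends of the path, C8-C4 has made 28% of its change in bond order, H8-O7 has made 51% of its change in bond order, and C8-H8 has made 71% of its change in bond order. The path has a single stage, with a synchronicity of 0.78 at the transition state. The three forming and breaking bonds have made 50% of their change in bond order on average at the transition state, and the blind forecast that the transition state would be central holds: this is a central transition state.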